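`Cc1ccc(/[C:1]([CH3:9])=[CH:3]/[CH:5]=[O:2])cc1`

C1 carries two groups beside its double bond to C3: the methyl carbon C9 and a benzene ring with a further methyl group para to C1. C3 bears one hydrogen and joins C5, the aldehyde carbon, whose oxygen is O2. H9 is one of the three hydrogens on C9. The step as drawn is `Cc1ccc(/[C:1]([CH3:9])=[CH:3]/[CH:5]=[O:2])cc1>>Cc1ccc([C:1](=[CH2:9])/[CH:3]=[CH:5]\[OH:2])cc1`.

As drawn, from left to right, this step is a [1,5] sigmatropic shift of hydrogen from a methyl group, cis to the carbonyl group, to the oxygen of an enone or enal, giving a dienol.

The drawn structures fix the bookkeeping. H9-C9 breaks and H9-O2 forms. C9-C1 rises to a double bond, and C3-C5 rises to a double bond. C1-C3 drops to a single bond, and C5-O2 drops to a single bond.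

From the structures alone, the hydrogen would have to move while the pi system reorganises. The forecaster reasoned that H9-C9 was a poor donor with no heteroatom assistance. It judged that the aryl ring on C1 would stabilise reactant and transition state alike. The forecaster reasoned that giving up the carbonyl double bond and a methyl carbon-hydrogen bond for a carbon-carbon double bond and an oxygen-hydrogen bond would cost energy. It expected the extended conjugation of the dienol to recover part of that loss. It thought the cross-conjugated arrangement would limit this recovery. The dienol was expected to lie above the aldehyde.

What follows is electronic energy at ωB97M-V/def2-TZVP on geometries from B3LYP-D3(BJ)/def2-SVP in the gas phase, with each barrier counted from the minimum at the reactant end of the path, wherever nothing else is named.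

For the climb to the saddle point, the calculation finds a barrier that comes to 28.0 kcal/mol above the minimum at the reactant end of the path, in electronic energy at ωB97M-V/def2-TZVP//B3LYP-D3(BJ)/def2-SVP in the gas phase. The blind forecast of 37.0 kcal/mol for the barrier in electronic energy above the minimum at the reactant end of the path at ωB97M-V/def2-TZVP//B3LYP-D3(BJ)/def2-SVP in the gas phase came out 9.0 kcal/mol too high.

Zero-point energy comes in next, giving a barrier that comes to 25.3 kcal/mol above the minimum at the reactant end of the path, in electronic energy with zero-point energy at ωB97M-V/def2-TZVP//B3LYP-D3(BJ)/def2-SVP in the gas phase. The enthalpy then comes with a barrier that comes to 24.6 kcal/mol above the minimum at the reactant end of the path, in enthalpy at ωB97M-V/def2-TZVP//B3LYP-D3(BJ)/def2-SVP in the gas phase.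

The free energy of activation is the difference in free energy between the saddle point and the starting minimum, the quantity that enters a rate expression.

The harmonic treatment yields a barrier that comes to 25.2 kcal/mol above the minimum at the reactant end of the path, in free energy (harmonic, 1 atm) at ωB97M-V/def2-TZVP//B3LYP-D3(BJ)/def2-SVP in the gas phase. A change of standard state brings a barrier that comes to 25.2 kcal/mol above the minimum at the reactant end of the path, in free energy (harmonic, 1 M) at ωB97M-V/def2-TZVP//B3LYP-D3(BJ)/def2-SVP in the gas phase. With the low modes treated apart, the computed value is a barrier that comes to 25.7 kcal/mol above the minimum at the reactant end of the path, in free energy (low modes after Grimme, 1 atm) at ωB97M-V/def2-TZVP//B3LYP-D3(BJ)/def2-SVP in the gas phase. The same treatment at the other standard state arrives at a barrier that comes to 25.7 kcal/mol above the minimum at the reactant end of the path, in free energy (low modes after Grimme, 1 M) at ωB97M-V/def2-TZVP//B3LYP-D3(BJ)/def2-SVP in the gas phase.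

The remaining question is what other functionals and basis sets make of the same structures. With the saddle point and the minima on both sides kept as optimised at B3LYP-D3(BJ)/def2-SVP, the barrier in electronic energy above the minimum at the reactant end of the path in the gas phase comes to 26.3 kcal/mol at B3LYP-D3(BJ)/def2-SVP, 27.7 kcal/mol at M06-2X/6-311+G(d,p), 24.5 kcal/mol at PBE0-D3(BJ)/def2-TZVP, 28.5 kcal/mol at ωB97X-D/6-311+G(d,p) and 28.0 kcal/mol at ωB97M-V/def2-TZVP.

Each can be set against the level of the geometries. Going from B3LYP-D3(BJ)/def2-SVP to M06-2X/6-311+G(d,p)//B3LYP-D3(BJ)/def2-SVP, in electronic energy in the gas phase, raises the barrier, counted from the minimum at the reactant end of the path, by 1.4 kcal/mol. Going from B3LYP-D3(BJ)/def2-SVP to PBE0-D3(BJ)/def2-TZVP//B3LYP-D3(BJ)/def2-SVP, in electronic energy in the gas phase, lowers the barrier, counted from the minimum at the reactant end of the path, by 1.8 kcal/mol. Going from B3LYP-D3(BJ)/def2-SVP to ωB97X-D/6-311+G(d,p)//B3LYP-D3(BJ)/def2-SVP, in electronic energy in the gas phase, raises the barrier, counted from the minimum at the reactant end of the path, by 2.2 kcal/mol.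

The path ends at the dienol `C=C(/C=C\O)c1ccc(C)cc1`. The step has a reaction energy that comes to 10.5 kcal/mol between the minima at the two ends of the path, in electronic energy at B3LYP-D3(BJ)/def2-SVP in the gas phase. It also has a reaction energy that comes to 8.0 kcal/mol between the minima at the two ends of the path, in electronic energy at ωB97M-V/def2-TZVP//B3LYP-D3(BJ)/def2-SVP in the gas phase. The blind forecast of 10.0 kcal/mol for the reaction energy in electronic energy between the minima at the two ends of the path at ωB97M-V/def2-TZVP//B3LYP-D3(BJ)/def2-SVP in the gas phase came out 2.0 kcal/mol too high, which counts as a hit.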